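`C/[N+:1]([O-:9])=[CH:3]/C1CC1.C[C:2]#[CH:6]`

Look at the bonds before anything else. Two new bonds have to be made: C3-C2 forms, and O9-C6 forms. No bond on the list breaks outright. What pays for the new ones? Read it off the drawings: C3-N1 drops to a single bond, and the triple bond C2-C6 of the alkyne ends as the double bond of the product.

Here are the two reactants. One is `C/[N+:1]([O-:9])=[CH:3]/C1CC1`, where N1 carries the formal positive charge, O9 the negative one, and C3 bears the cyclopropyl group. The other is `C[C:2]#[CH:6]`, where C2 holds the methyl group and C6 is the end with the hydrogen. The product is `C[N:1]1[O:9][CH:6]=[C:2](C)[C@@H:3]1C1CC1`. Follow its ring round with your finger: N1, O9, C6, C2, C3 and back to N1. At the saddle point the reacting atoms form a ring of five atoms.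

Where do the geometries come from? The saddle point and the minima on both sides were optimised at B3LYP-D3(BJ)/def2-SVP in the gas phase; each of the other levels is a single point on those structures.

You can now put your questions. How high is the barrier at the level of the geometries? What do the other levels give for the same saddle point? Which way, and by how much, does each differ from the geometry's own level?

One convention, so that you know what you are reading: energies are given in electronic energy at B3LYP-D3(BJ)/def2-SVP in the gas phase, unless something else is named, and a barrier is counted from the separated molecules.

Now the barriers, one level after another: the barrier in electronic energy above the separated molecules in the gas phase, always with the saddle point and the minima on both sides as optimised at B3LYP-D3(BJ)/def2-SVP, comes to 12.1 kcal/mol at B3LYP-D3(BJ)/def2-SVP, 16.6 kcal/mol at M06-2X/6-311+G(d,p) and 14.3 kcal/mol at ωB97X-D/def2-SVP.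

And the energy of the whole step? At the level of the geometries you get a reaction energy in electronic energy between the separate, relaxed molecules of the two sides at B3LYP-D3(BJ)/def2-SVP in the gas phase that comes to -47.1 kcal/mol. The next level yields a reaction energy in electronic energy between the separate, relaxed molecules of the two sides at M06-2X/6-311+G(d,p)//B3LYP-D3(BJ)/def2-SVP in the gas phase that comes to -46.1 kcal/mol. The third level has a reaction energy in electronic energy between the separate, relaxed molecules of the two sides at ωB97X-D/def2-SVP//B3LYP-D3(BJ)/def2-SVP in the gas phase that comes to -52.8 kcal/mol.

That leaves the shifts of the barrier, in the same order of levels. Set against B3LYP-D3(BJ)/def2-SVP, M06-2X/6-311+G(d,p)//B3LYP-D3(BJ)/def2-SVP raises the barrier, counted from the separated molecules, by 4.5 kcal/mol, both in electronic energy in the gas phase. Set against B3LYP-D3(BJ)/def2-SVP, ωB97X-D/def2-SVP//B3LYP-D3(BJ)/def2-SVP raises the barrier, counted from the separated molecules, by 2.2 kcal/mol, both in electronic energy in the gas phase.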